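`COC(=O)C1(C)CC[C:5](=[O+:1][O-:8])CC1`

Notes to self on what "the barrier" means for this one. C5 is a ring carbon with a methylene group on either side. It carries O1, drawn with a double bond to C5, and O1 holds the formal plus charge. O8 is bonded to O1 and holds the formal minus charge. The ring is six-membered. One ring carbon carries a methyl group and the methyl ester group, two methylene groups away from C5 in either direction.

The step as drawn: `COC(=O)C1(C)CC[C:5](=[O+:1][O-:8])CC1>>COC(=O)C1(C)CC[C:5]2(CC1)[O:1][O:8]2`. The step drawn here, read from left to right, is a closure of a carbonyl oxide to a dioxirane.

Reading the two sides, C5-O8 forms and C5-O1 drops to a single bond. The new ring in the product is three-membered, and both formal charges are gone. How high is the saddle point on the way there? How does that number move from one kind of energy to the next? From where is it counted?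

The convention comes first: the setting, unless another is named: electronic energy, ωB97M-V/def2-TZVP//B3LYP-D3(BJ)/def2-SVP, the gas phase, with a barrier measured from the reactant at its lowest located minimum. For the bare electronic energy, the calculation gives a 22.0 kcal/mol barrier at ωB97M-V/def2-TZVP//B3LYP-D3(BJ)/def2-SVP in the gas phase, in electronic energy, above the reactant at its lowest located minimum.

Zero-point energy is the vibrational energy that a molecule keeps even in its lowest vibrational state. With that term included, the climb comes to a 21.2 kcal/mol barrier at ωB97M-V/def2-TZVP//B3LYP-D3(BJ)/def2-SVP in the gas phase, in electronic energy with zero-point energy, above the reactant at its lowest located minimum. Enthalpy is next, with a 20.9 kcal/mol barrier at ωB97M-V/def2-TZVP//B3LYP-D3(BJ)/def2-SVP in the gas phase, in enthalpy, above the reactant at its lowest located minimum. Going from electronic energy to enthalpy at B3LYP-D3(BJ)/def2-SVP in the gas phase lowers the barrier, counted from the reactant at its lowest located minimum, by 1.1 kcal/mol. Free energy brings a 21.6 kcal/mol barrier at ωB97M-V/def2-TZVP//B3LYP-D3(BJ)/def2-SVP in the gas phase, in free energy (harmonic, 1 atm), above the reactant at its lowest located minimum. The treatment of the low modes brings a 21.4 kcal/mol barrier at ωB97M-V/def2-TZVP//B3LYP-D3(BJ)/def2-SVP in the gas phase, in free energy (low modes after Grimme, 1 atm), above the reactant at its lowest located minimum. Changing the standard state brings a 21.6 kcal/mol barrier at ωB97M-V/def2-TZVP//B3LYP-D3(BJ)/def2-SVP in the gas phase, in free energy (harmonic, 1 M), above the reactant at its lowest located minimum, and with the low modes treated after Grimme, a 21.4 kcal/mol barrier at ωB97M-V/def2-TZVP//B3LYP-D3(BJ)/def2-SVP in the gas phase, in free energy (low modes after Grimme, 1 M), above the reactant at its lowest located minimum.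

Now the starting point. Only one molecule reacts here, so there are no separated partners to count from. The minimum at the reactant end of the path is a starting point of its own. Here the saddle point shows a 19.7 kcal/mol barrier at ωB97M-V/def2-TZVP//B3LYP-D3(BJ)/def2-SVP in the gas phase, in electronic energy, above the minimum at the reactant end of the path.

Last, where the step leads. The closure has a -25.4 kcal/mol reaction energy at ωB97M-V/def2-TZVP//B3LYP-D3(BJ)/def2-SVP in the gas phase, in electronic energy, between the minima at the two ends of the path. The step has a -20.8 kcal/mol reaction energy at B3LYP-D3(BJ)/def2-SVP in the gas phase, in electronic energy, between the minima at the two ends of the path.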